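In `C[N+:4](=[CH2:2])[C-:9](C(F)(F)F)[C:8](C)=[O:5]>>C[N:4]1[CH2:2][O:5][C:8](C)=[C:9]1C(F)(F)F`, C2-O5 is the bond to be made, N4-C2 drops to a single bond, C8-O5 drops to a single bond, and C9-C8 rises to a double bond. As drawn, from left to right, this step is a ring closure of an acyl azomethine ylide to a 4-oxazoline. The reactant `[CH2:2]=[N+:4](C)[C-:9]([C:8](C)=[O:5])C(F)(F)F` is an open chain that is neutral overall and carries two formal charges on neighbouring atoms. N4 bears the formal positive charge and holds a methyl group, the methylene carbon C2 through a double bond, and C9 through a single bond. C9 bears the formal negative charge and holds the trifluoromethyl group and the carbonyl carbon C8. C8 carries a methyl group and the carbonyl oxygen O5. The two ends of the chain C2, N4, C9, C8, O5 are the methylene carbon and the carbonyl oxygen. The product `C[C:8]1=[C:9](C(F)(F)F)[N:4](C)[CH2:2][O:5]1` has no formal charges and contains a new five-membered ring, in which C2 is a methylene carbon between nitrogen and oxygen, and O5 is an ring oxygen joined to C2 and C8.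

Geometries from B3LYP-D3(BJ)/def2-SVP; on them electronic energies in the gas phase, barriers from the reactant at its lowest located minimum. The barrier of this step: 4.4 kcal/mol at B3LYP-D3(BJ)/def2-SVP; 1.9 kcal/mol at ωB97M-V/def2-TZVP; the move, -2.5 kcal/mol. In its class 55 steps are computed alike, median move -2.0 kcal/mol; between -2.6 kcal/mol and -0.7 kcal/mol fall eight of ten moves: this step lies inside that span. Take the barrier at B3LYP-D3(BJ)/def2-SVP of a next step computed alike and add the median of its class; the barrier at ωB97M-V/def2-TZVP should lie within 1.3 kcal/mol of that: of the steps counted, eight of ten or more bear that out. Taken as it is, this step's barrier at B3LYP-D3(BJ)/def2-SVP misses the one at ωB97M-V/def2-TZVP by 2.5 kcal/mol; the sum with the median, 2.4 kcal/mol, is 0.5 kcal/mol off, within the allowance. This step is itself among the 55 steps counted.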